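The bonds to be made and broken in `C=[CH:4][C@@H:3](C)[C:2](C)=O>>C=[C:4]=[CH:3]C.C[CH:2]=O` are C2-H4, C4-H4 and C3-C2: how high is the barrier of the step that changes them? The steps of one class all share one pattern of changing bonds between the same elements; in this step a carbon-hydrogen bond forms, a carbon-carbon bond breaks, a carbon-hydrogen bond breaks and a carbon-carbon single bond becomes a double bond; the members are steps that start from one molecule, taken from two public data sets and computed anew. In the steps of one class the same bonds change and the same ones share an atom; the members have at most 10 non-hydrogen atoms.

The reactant is one open-chain ketone, built from six carbon atoms and one oxygen. Its carbonyl carbon C2 carries a methyl group and the oxygen, and C3-C2 joins it to C3. As drawn, C3 is a stereocentre: besides C2 and C4 it carries a methyl group and a hydrogen. C4 is the inner carbon of a vinyl group: it carries H4 and is double-bonded to a methylene end.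

In this step C4-H4 breaks and C2-H4 forms, with H4 as the atom the two bonds share. C3-C2 breaks as well, and C3-C4 rises to a double bond. At the saddle point the reacting atoms H4, C2, C3 and C4 form a ring of four atoms. The step gives two molecules. One is an allene of four carbons, with C4 as the carbon bearing two double bonds. The other is acetaldehyde, which has the remaining two carbons and the oxygen, with the former H4 now on C2.

Both barriers count from the minimum at the reactant end of the path, at B3LYP-D3(BJ)/def2-SVP, with geometries and harmonic frequencies of that level, as an ideal gas at 298.15 K and 1 atm; in this class one molecule passes through the saddle point. Zero-point energy, thermal enthalpy and entropy all change on the way up; the first two changes, and minus the temperature times the third, make the electronic barrier a free energy of activation. In free energy the barrier of this step reads 85.7 kcal/mol, in electronic energy 88.6 kcal/mol: they differ by the correction, -2.9 kcal/mol. Four in five of 270 counted steps of the class show a correction from -6.1 kcal/mol to -2.0 kcal/mol, median -3.1 kcal/mol; this step's correction lies inside that range. The rule to carry over: electronic barrier less 3.1 kcal/mol gives the barrier in free energy, within 3.0 kcal/mol for at least four in five counted steps. For this step the median correction gives 85.5 kcal/mol, the computed barrier 85.7 kcal/mol: a gap of 0.2 kcal/mol, inside the margin.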